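One group is exchanged between these two reactions: the alkene `[CH2:3]=[CH:5][Se]C` carries a methylseleno group on C5 where the alkene `C=COC` carries a methoxy group. The other reactant is the same in both, `C=C/C=[N+](/[CH2-])C`, and the methylseleno reaction as drawn runs `C=C/[CH:6]=[N+:1](\C)[CH2-:2].C[Se][CH:5]=[CH2:3]>>C=C[C@@H:6]1[N:1](C)[CH2:2][CH2:3][C@H:5]1[Se]C`. In that reactant N1 bears a positive charge and a methyl group, C2 bears a negative charge, and C6 carries a vinyl group and a double bond to N1. Two bonds form, C6-C5 and C2-C3, and a ring of five atoms closes in the product. In the same step C6-N1 drops to a single bond and C5-C3 drops to a single bond. The exchanged group stands directly on C5, an atom that gains a bond.

What does this exchange do to the barrier? How far has each new bond come at the transition state, what charge do the reacting carbons carry there, and where does each reaction end?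

Unless something else is named, an energy here is an electronic energy at ωB97M-V/def2-TZVP on geometries from B3LYP-D3(BJ)/def2-SVP in the gas phase and a barrier is counted from the separated molecules. The members are compared by their exo transition states, and the endo ones are left out. In the calculation, going from the methoxy member to the methylseleno member lowers the barrier in electronic energy above the separated molecules at ωB97M-V/def2-TZVP//B3LYP-D3(BJ)/def2-SVP in the gas phase by 4.9 kcal/mol, from 5.0 kcal/mol to 0.1 kcal/mol. For comparison, the barrier in electronic energy above the separated molecules at B3LYP-D3(BJ)/def2-SVP in the gas phase for the methoxy member, 2.1 kcal/mol, is higher than that for the methylseleno member, -2.8 kcal/mol.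

By bond order is meant the Wiberg bond order in the IAO basis, by charge the IAO charge, at B3LYP-D3(BJ)/def2-SVP. The transition state is early in both members. The exchanged group stands on C5. The new bond at that atom is C6-C5, which joins the alkene to the carbon with the vinyl group. The share of its change in bond order that C6-C5 has made at the transition state of the methylseleno member, 19%, is smaller than that at the transition state of the methoxy member, 25%. The other new bond is C2-C3, at the methylene end of the alkene. There, C2-C3 has made 35% of its change in bond order at the transition state of the methoxy member, while C2-C3 has made 30% of its change in bond order at the transition state of the methylseleno member.

Both reactions run on to the product. The reaction energy in electronic energy between the separate, relaxed molecules of the two sides at ωB97M-V/def2-TZVP//B3LYP-D3(BJ)/def2-SVP in the gas phase for the methylseleno member, -69.6 kcal/mol, is lower than that for the methoxy member, -65.9 kcal/mol.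

Now the charges on the reacting carbons. At the two carbons of the other reactant that gain bonds, the two members are about the same in the charge on C6 and the charge on C2, all at the transition state. On the atom with the exchanged group, the charge on C5 at the transition state of the methylseleno member, -0.31 e, is more negative than that at the transition state of the methoxy member, 0.03 e. At the methylene end of the alkene, the charge on C3 at the transition state of the methylseleno member, -0.31 e, is more positive than that at the transition state of the methoxy member, -0.37 e.

Does the charge on C3 at the transition state go along with the barrier in this pair?

In this pair the lower barrier in electronic energy above the separated molecules at ωB97M-V/def2-TZVP//B3LYP-D3(BJ)/def2-SVP in the gas phase goes with the less negative charge on C3 at the transition state.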